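I take the step as drawn: `N#C[C:5](=[CH2:2])[CH2:9][N:6]=[N+:8]=[N-:1]>>N#C[C:5]([CH2:2][N:1]=[N+:8]=[N-:6])=[CH2:9]`.

Bonds. N1-C2 has to form and N6-C9 has to break. I read the reactant atom by atom. C5 carries the cyano group and is doubly bonded to the methylene carbon C2. C5 is also singly bonded to C9, and C9 holds the azide chain through N6. The chain runs N6, N8, N1, with N1 as the terminal nitrogen and its formal negative charge. So N1 ends up on C2, and N6 leaves C9. The carbon skeleton answers this. C9-C5 rises to a double bond. C5-C2 drops to a single bond. In the product, N6 is the terminal nitrogen with the negative charge. N8 stays central and keeps its positive charge. The cyano group stays on C5.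

As drawn, from left to right, this step is a [3,3]-sigmatropic shift of an allylic azide (Winstein rearrangement). The molecules on the two sides of this step are the same, though atoms have changed places: the step is degenerate.

Now I need the saddle point between these two structures. The saddle point and the minima on both sides were optimised at B3LYP-D3(BJ)/def2-SVP. I keep those geometries. Two other levels come in as single points on them: PBE0-D3(BJ)/def2-SVP and ωB97X-D/6-311+G(d,p). What does each of these two levels do to the barrier? How high is the barrier at each level? And what reaction energy does each level give?

What follows is electronic energy at B3LYP-D3(BJ)/def2-SVP in the gas phase, with each barrier counted from the reactant at its lowest located minimum, wherever nothing else is named. I go through the levels one at a time. I begin with the level that keeps the basis set of the geometry. In the calculation, set against B3LYP-D3(BJ)/def2-SVP, PBE0-D3(BJ)/def2-SVP//B3LYP-D3(BJ)/def2-SVP raises the barrier, counted from the reactant at its lowest located minimum, by 2.5 kcal/mol; both barriers are in electronic energy in the gas phase. Next comes the level that changes both the functional and the basis set. For this saddle point, set against B3LYP-D3(BJ)/def2-SVP, ωB97X-D/6-311+G(d,p)//B3LYP-D3(BJ)/def2-SVP raises the barrier, counted from the reactant at its lowest located minimum, by 3.0 kcal/mol; both barriers are in electronic energy in the gas phase.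

Now the barriers themselves, in the same order of levels. With the saddle point and the minima on both sides kept as optimised at B3LYP-D3(BJ)/def2-SVP, the barrier in electronic energy above the reactant at its lowest located minimum in the gas phase comes to 27.0 kcal/mol at B3LYP-D3(BJ)/def2-SVP, 29.5 kcal/mol at PBE0-D3(BJ)/def2-SVP and 30.0 kcal/mol at ωB97X-D/6-311+G(d,p).

That leaves the two ends of the step. I set the reactant and the product against each other, level by level. The calculation returns a 0.0 kcal/mol reaction energy in electronic energy between the reactant and the product, each at its lowest located minimum at B3LYP-D3(BJ)/def2-SVP in the gas phase. Beside it I write a 0.0 kcal/mol reaction energy in electronic energy between the reactant and the product, each at its lowest located minimum at PBE0-D3(BJ)/def2-SVP//B3LYP-D3(BJ)/def2-SVP in the gas phase. Then I write a 0.0 kcal/mol reaction energy in electronic energy between the reactant and the product, each at its lowest located minimum at ωB97X-D/6-311+G(d,p)//B3LYP-D3(BJ)/def2-SVP in the gas phase.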